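What sits on the reacting atoms can be read from the drawing of the step: `CC(N)(C[CH:7](C)C)[C:3](O)=[O:4]>>CC1(N)C[C:7](C)(C)[C:3]1(O)[OH:4]`. The steps of one class all share one pattern of changing bonds between the same elements; in this step a carbon-carbon bond forms, a hydrogen-oxygen bond forms, a carbon-hydrogen bond breaks and a carbon-oxygen double bond becomes a single bond; the members are steps that start from one molecule, taken from two public data sets and computed anew. The sorting looks at the changing bonds and at which of them share an atom, at nothing beyond in the molecule; the members hold up to 10 non-hydrogen atoms.

Which molecule goes in? The reactant `C[CH:7](C)CC(C)(N)[C:3](=[O:4])O` is an open-chain amino acid. C3 is the carbon of its carboxylic acid group and bears a hydroxyl group and the doubly bonded O4. Next to C3 stands a carbon with a methyl group, an amino group and a methylene group.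

What lies at the other reacting carbon? The methylene group is bonded to C7, which bears two methyl groups and H7, its one hydrogen. Two carbons lie between C3 and C7 in the chain, the one with the amino group and the methylene carbon.

Which bonds change? C7-H7 breaks and O4-H7 forms: H7 ends on the oxygen of the former carbonyl group. C7-C3 forms between the two reacting carbons, and C3-O4 drops to a single bond.

Which atoms take part at the saddle point? C3, O4, H7 and C7 form a ring of four atoms there.

What is new in the product `C[C:7]1(C)CC(C)(N)[C:3]1(O)[OH:4]`? A ring of four carbon atoms, closed by C7-C3, holds C3, C7, the methylene carbon and the carbon with the amino group. C3 now bears two hydroxyl groups, and C7 bears two methyl groups and C3 in place of H7.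

One level throughout, B3LYP-D3(BJ)/def2-SVP, gas phase, geometries and harmonic frequencies included; in this class one molecule passes through the saddle point; each barrier is taken from the minimum at the reactant end of the path. No vibration is ever at rest; what all of them keep at absolute zero is the zero-point energy, and its change enters the barrier. -4.7 kcal/mol: that is the correction of this step, whose barrier is 88.5 kcal/mol in electronic energy and 83.8 kcal/mol with zero-point energy. 96 steps of the class are counted: their median correction is -3.5 kcal/mol, and four of five run from -4.5 kcal/mol to -2.6 kcal/mol; this step's correction lies under that range. Taking 3.5 kcal/mol off the electronic barrier of each of these steps gave the one with zero-point energy to within 1.0 kcal/mol in at least four cases in five: the margin to keep. Here: 88.5 kcal/mol less 3.5 kcal/mol leaves 85.0 kcal/mol, against 83.8 kcal/mol computed: 1.2 kcal/mol apart, outside the margin.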